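`CN(C)/[CH:3]=[CH:9]/[CH:4]=[CH2:2].C/[CH:5]=[CH:6]\[N+](=O)[O-]`

Notes on what "the barrier" means for this step. The ring in which the bonds change has six atoms, C2, C4, C9, C3, C6 and C5, and the reaction as drawn is `CN(C)/[CH:3]=[CH:9]/[CH:4]=[CH2:2].C/[CH:5]=[CH:6]\[N+](=O)[O-]>>CN(C)[C@H:3]1[CH:9]=[CH:4][CH2:2][C@@H:5](C)[C@H:6]1[N+](=O)[O-]`. As drawn, from left to right, this step is a Diels-Alder reaction. The chain from C2 to C3 comes from `[CH2:2]=[CH:4]/[CH:9]=[CH:3]/N(C)C`, with the dimethylamino group on C3; C5 and C6 come from `C/[CH:5]=[CH:6]\[N+](=O)[O-]`, with the methyl group on C5 and the nitro group on C6. Two bonds form, C2-C5 and C3-C6. In the same step, C2-C4 drops to a single bond, C9-C3 drops to a single bond, C5-C6 drops to a single bond and C4-C9 rises to a double bond. The transition state is endo, with nitro as the reference group.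

That gives one saddle point, and two questions for it: how high does it stand, and what becomes of that height with each change in the kind of energy? From here on, energies are given in electronic energy at ωB97M-V/def2-TZVP//B3LYP-D3(BJ)/def2-SVP in the gas phase and a barrier is counted from the separated molecules, unless something else is named. Bare electronic energy is the starting point, and there the step has a barrier of 8.6 kcal/mol in electronic energy above the separated molecules at ωB97M-V/def2-TZVP//B3LYP-D3(BJ)/def2-SVP in the gas phase.

Zero-point energy is the next kind to bring in. Going from electronic energy to electronic energy with zero-point energy at B3LYP-D3(BJ)/def2-SVP in the gas phase raises the barrier, counted from the separated molecules, by 2.4 kcal/mol. With that correction, the step has a barrier of 11.0 kcal/mol in electronic energy with zero-point energy above the separated molecules at ωB97M-V/def2-TZVP//B3LYP-D3(BJ)/def2-SVP in the gas phase.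

Going from electronic energy to enthalpy at B3LYP-D3(BJ)/def2-SVP in the gas phase raises the barrier, counted from the separated molecules, by 1.4 kcal/mol. As an enthalpy, the climb comes out as a barrier of 10.0 kcal/mol in enthalpy above the separated molecules at ωB97M-V/def2-TZVP//B3LYP-D3(BJ)/def2-SVP in the gas phase.

Then free energy, with every vibration treated as harmonic. Going from electronic energy to free energy (harmonic, 1 atm) at B3LYP-D3(BJ)/def2-SVP in the gas phase raises the barrier, counted from the separated molecules, by 17.1 kcal/mol. The step now has a barrier of 25.7 kcal/mol in free energy (harmonic, 1 atm) above the separated molecules at ωB97M-V/def2-TZVP//B3LYP-D3(BJ)/def2-SVP in the gas phase.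

The treatment of low modes after Grimme gives each vibration an entropy between that of a harmonic oscillator and that of a free rotor, closer to the rotor the softer the vibration, while zero-point energy and enthalpy stay harmonic. Going from electronic energy to free energy (low modes after Grimme, 1 atm) at B3LYP-D3(BJ)/def2-SVP in the gas phase raises the barrier, counted from the separated molecules, by 17.0 kcal/mol. With this treatment, the step has a barrier of 25.6 kcal/mol in free energy (low modes after Grimme, 1 atm) above the separated molecules at ωB97M-V/def2-TZVP//B3LYP-D3(BJ)/def2-SVP in the gas phase.

The remaining change is the standard state. Going from electronic energy to free energy (harmonic, 1 M) at B3LYP-D3(BJ)/def2-SVP in the gas phase raises the barrier, counted from the separated molecules, by 15.2 kcal/mol. For the harmonic treatment, the step then has a barrier of 23.8 kcal/mol in free energy (harmonic, 1 M) above the separated molecules at ωB97M-V/def2-TZVP//B3LYP-D3(BJ)/def2-SVP in the gas phase. Going from electronic energy to free energy (low modes after Grimme, 1 M) at B3LYP-D3(BJ)/def2-SVP in the gas phase raises the barrier, counted from the separated molecules, by 15.1 kcal/mol. For the treatment after Grimme, the step has a barrier of 23.7 kcal/mol in free energy (low modes after Grimme, 1 M) above the separated molecules at ωB97M-V/def2-TZVP//B3LYP-D3(BJ)/def2-SVP in the gas phase.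

Where does the step lead? The step has a reaction energy of -35.7 kcal/mol in electronic energy between the minima at the two ends of the path at ωB97M-V/def2-TZVP//B3LYP-D3(BJ)/def2-SVP in the gas phase. The path shows a reaction energy of -29.0 kcal/mol in electronic energy between the minima at the two ends of the path at B3LYP-D3(BJ)/def2-SVP in the gas phase.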